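`CO/[CH:9]=[CH:6]/[CH:1]=[CH2:8].N#Cc1cccc([CH:5]=[O:2])c1`

Start with a ring of six atoms, C9, C6, C1, C8, O2 and C5, the ring in which the bonds change in this step: `CO/[CH:9]=[CH:6]/[CH:1]=[CH2:8].N#Cc1cccc([CH:5]=[O:2])c1>>CO[C@@H:9]1[CH:6]=[CH:1][CH2:8][O:2][C@@H:5]1c1cccc(C#N)c1`. Read the two ends of the diene `[CH2:8]=[CH:1]/[CH:6]=[CH:9]/OC`. C9 carries the methoxy group, and C8 is a methylene end. Now look at the partner `N#Cc1cccc([CH:5]=[O:2])c1`. C5 carries the benzene ring with its cyano group, and O2 is double-bonded to C5. Which new bonds close the ring? Two bonds form, C9-C5 and C8-O2. What happens to the others? C5-O2 drops to a single bond, C9-C6 and C1-C8 each drop to a single bond, and C6-C1 rises to a double bond. The step drawn here, read from left to right, is a hetero-Diels-Alder reaction of a diene with a heterodienophile. The transition state is endo.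

How high is the barrier of this step? You can quote one saddle point as several numbers, all correct. So two questions stay open: from where do you count, and with which level of theory? Let us fix a convention: unless the sentence names something else, read every energy as electronic energy at ωB97M-V/def2-TZVP on geometries from B3LYP-D3(BJ)/def2-SVP in the gas phase and every barrier as measured from the separated molecules. Counted that way, the step has a barrier of 26.6 kcal/mol at ωB97M-V/def2-TZVP//B3LYP-D3(BJ)/def2-SVP in the gas phase, in electronic energy, above the separated molecules.

Now move the zero. The two partners can also sit together as a complex, and that minimum at the reactant end of the path is a starting point of its own. From there the calculation finds a barrier of 30.4 kcal/mol at ωB97M-V/def2-TZVP//B3LYP-D3(BJ)/def2-SVP in the gas phase, in electronic energy, above the complex of the two partners. How far apart do the two zeros lie on the level of the geometries? Counted from the complex of the two partners the barrier in electronic energy at B3LYP-D3(BJ)/def2-SVP in the gas phase is 5.8 kcal/mol higher than counted from the separated molecules. One caution: in a basis of this size each partner borrows the other's basis functions once the two are close, which lowers the complex and the transition state by a few kcal/mol against the separated molecules (basis-set superposition).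

Now change the method and keep every atom in place. What does each method give? Level after level on the same structures (the saddle point and the minima on both sides, from B3LYP-D3(BJ)/def2-SVP), the barrier in electronic energy above the separated molecules in the gas phase reads 19.8 kcal/mol at B3LYP-D3(BJ)/def2-SVP, 30.8 kcal/mol at B3LYP/6-31G(d), 25.2 kcal/mol at M06-2X/def2-TZVP, 21.1 kcal/mol at PBE0-D3(BJ)/def2-TZVP and 26.6 kcal/mol at ωB97M-V/def2-TZVP. How far does each one sit from the level of the geometries? Take them one at a time. Set against B3LYP-D3(BJ)/def2-SVP, B3LYP/6-31G(d)//B3LYP-D3(BJ)/def2-SVP raises the barrier, counted from the separated molecules, by 11.0 kcal/mol; both barriers are in electronic energy in the gas phase. Next, set against B3LYP-D3(BJ)/def2-SVP, M06-2X/def2-TZVP//B3LYP-D3(BJ)/def2-SVP raises the barrier, counted from the separated molecules, by 5.4 kcal/mol; both barriers are in electronic energy in the gas phase. And for the third, set against B3LYP-D3(BJ)/def2-SVP, PBE0-D3(BJ)/def2-TZVP//B3LYP-D3(BJ)/def2-SVP raises the barrier, counted from the separated molecules, by 1.3 kcal/mol; both barriers are in electronic energy in the gas phase.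

Where does the step lead? It leads to `CO[C@@H]1C=CCO[C@@H]1c1cccc(C#N)c1`. The path ends with a reaction energy of -8.2 kcal/mol at ωB97M-V/def2-TZVP//B3LYP-D3(BJ)/def2-SVP in the gas phase, in electronic energy, between the minima at the two ends of the path. The geometry's own level has a reaction energy of -3.9 kcal/mol at B3LYP-D3(BJ)/def2-SVP in the gas phase, in electronic energy, between the minima at the two ends of the path.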